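Bonds to make and break in `COC(=O)[C:6](/[CH:8]=[N:4]/c1ccoc1)=[N+:5]=[N-:3]>>COC(=O)[c:6]1[cH:8][n:4](-c2ccoc2)[n:3][n:5]1`: N4-N3 forms, and no bond breaks as drawn.

As drawn, from left to right, this step is a ring closure of an alpha-diazoimine to a 1,2,3-triazole.

The reactant is an open chain. C6 carries the methyl ester group and the diazo unit, with N5 bound to C6 and N3 at the terminal position. N5 bears the formal plus charge and N3 the formal minus charge. C6 is also joined to C8, a carbon with one hydrogen, and C8 is double-bonded to N4, the imine nitrogen. N4 carries the furan ring, attached through a ring carbon one atom away from the ring oxygen.

The new bond joins the terminal nitrogen of the diazo unit to the imine nitrogen. In a drawing of the product with localised bonds, C8-C6 rises to a double bond, and N4-C8 and C6-N5 each drop to a single bond. The product is a neutral molecule with no formal charges, built on a five-membered ring of three nitrogens and two carbons. N3 now stands between N4 and N5, and neither N3 nor N5 carries a substituent.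

A reaction energy is the difference between the reactant and the product, each at its lowest located minimum; the comparison is of electronic energies in the gas phase; both levels are run on one set of geometries, from B3LYP-D3(BJ)/def2-SVP.

The reaction energy of this step is -12.0 kcal/mol at B3LYP-D3(BJ)/def2-SVP, -10.0 kcal/mol at B3LYP-D3(BJ)/def2-TZVP: a shift of +2.0 kcal/mol.

Over 92 counted steps of this class, shifts run from +1.9 kcal/mol to +2.8 kcal/mol in eight cases of ten, with a median of +2.3 kcal/mol; among those counted, this step lies inside that span.

For a further step of this class, add 2.3 kcal/mol to the value at B3LYP-D3(BJ)/def2-SVP, and the result estimates its reaction energy at B3LYP-D3(BJ)/def2-TZVP; the margin is 0.5 kcal/mol (how far the span above reaches from its median); it is the shift's spread that the margin measures: how near either level comes to the true value is another matter.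

Applied to this step, the rule turns -12.0 kcal/mol into -9.7 kcal/mol (plus 2.3 kcal/mol), where B3LYP-D3(BJ)/def2-TZVP gives -10.0 kcal/mol, 0.3 kcal/mol away, inside the margin.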